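Silicon stands on one end of an allyl chain and a para-bromophenyl ring on the other, as the drawing shows: `C[SiH:8](C)[CH2:1]/[CH:3]=[CH:4]/c1ccc(Br)cc1>>C[SiH:8](C)[C@@H:4](c1ccc(Br)cc1)[CH:3]=[CH2:1]`. The step drawn here, read from left to right, is a 1,3-silyl shift of an allylsilane. The silicon, Si8, carries two methyl groups and one hydrogen, and its fourth bond goes to C1, a methylene carbon. C1 is joined to C3, and C3 and C4 share the double bond of the chain, drawn trans. C3 and C4 each bear one hydrogen. C4 also holds the aryl ring, and the bromine stands para to that point of attachment. The double bond is attached directly to the ring. The reactant has no stereocentre. One molecule goes in and one comes out, with no formal charge on either side, and the two are isomers.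

The new bond is Si8-C4, and Si8-C1 breaks. C1-C3 rises to a double bond, and C3-C4 drops to a single bond. No bond to hydrogen forms or breaks anywhere in the drawing, and the two methyl groups, the hydrogen on silicon, the ring and its bromine appear unchanged on the right. What is new in the product, `[CH2:1]=[CH:3][C@H:4](c1ccc(Br)cc1)[SiH:8](C)C`, is at the two ends of the chain: C4 now bears Si8, the aryl ring, C3 and one hydrogen, and it is a stereocentre drawn with one configuration. C1 is now the methylene end of a terminal vinyl group, and C4 separates that double bond from the ring.

Counted from the reactant at its lowest located minimum: electronic energies, gas phase, geometries from B3LYP-D3(BJ)/def2-SVP throughout. The barrier of this step: 47.8 kcal/mol at B3LYP-D3(BJ)/def2-SVP; 47.5 kcal/mol at ωB97M-V/def2-TZVP; the move, -0.3 kcal/mol. The class's own record, 34 steps computed alike: a median move of -1.7 kcal/mol, eight of ten from -2.7 kcal/mol to -0.1 kcal/mol: this step lies inside that span. Add the class's median to a barrier at B3LYP-D3(BJ)/def2-SVP: in eight of ten or more of these steps the sum lay within 1.6 kcal/mol of the barrier at ωB97M-V/def2-TZVP; on a next step of the class allow for as much. Held against this step: the sum, 46.1 kcal/mol, lies 1.4 kcal/mol from the barrier at ωB97M-V/def2-TZVP, 47.5 kcal/mol: inside the allowance.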